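Question: for the rearrangement `[H]/N=[C:6]1\C[C:8]1(N)[O:7][C:1](N)=O>>[H]/N=[C:6](\C[C:8](N)=[O:7])[C:1](N)=O`, how high is the barrier, and how long are the breaking bonds at the saddle point?

On seeing the structures, the forecaster thought of a three-membered ring with one bond weaker than the others. The forecaster reasoned that the amino group and O7 on C8 would push electron density toward C6, and that the imine at C6 would take it up. C8-C6 was therefore expected to be the weakest bond of the ring. The forecaster pictured O7 taking on carbonyl character at C8 as that bond stretched, and it reasoned that this would loosen the hold of O7 on C1 and hand C1 over to C6. The forecaster assumed that all changes would meet in a single four-membered transition state, which should cost energy. It thought that the help from the amino group and the imine would keep the barrier from becoming prohibitive.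

On the lengths, the forecaster argued that the ring bond would have to be clearly broken for O7 to release C1. The forecaster judged that the loosening of the bond from O7 to C1 should come second, so that this distance would be the shorter of the two. The forecaster expected a strongly stabilised product and a new carbon-carbon bond that would be only partial. Weighing these, the forecaster concluded that the transition state would be central.

Now the structures as drawn. In the reactant `[H]/N=[C:6]1\C[C:8]1(N)[O:7][C:1](N)=O`, C6 and C8 are two members of a three-membered ring, C8 carries an amino group and O7, and O7 is bonded to the carbamoyl carbon C1. In the product `[H]/N=[C:6](\C[C:8](N)=[O:7])[C:1](N)=O` the ring is gone. C8-C6 breaks, C1-O7 breaks, C1-C6 forms, and C8-O7 rises to a double bond. The reacting atoms C1, O7, C8 and C6 form a ring of four atoms at the transition state.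

The geometry found by the calculation has C8-C6 at 1.97 Å and C1-O7 at 1.53 Å and C1-C6 at 2.25 Å at the transition state. A word on definitions: bond orders are Wiberg bond orders in the IAO basis and charges are IAO charges, at B3LYP-D3(BJ)/def2-SVP on the data set's geometries. The calculation gives a bond order of 0.33 for C8-C6 at the transition state, a bond order of 0.70 for C1-O7 and a bond order of 0.24 for C1-C6. The bond between carbon and oxygen that remains shows a bond order of 1.15 for C8-O7. On how far the ring bond has come: C8-C6 has made 65% of its change in bond order. For the two bonds at C1, C1-O7 has made 32% of its change in bond order, and C1-C6 has made 26% of its change in bond order. Over all of them, on average the three forming and breaking bonds stand at 41% of their change in bond order. The charges at the four reacting atoms come out as 0.43 e on C8 and -0.08 e on C6, with 0.55 e on C1 and -0.38 e on O7.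

The energies need a convention: barriers are counted from the reactant as the data set optimised it on its own; unless something else is named they are given in electronic energy, in the gas phase, at B3LYP-D3/TZVP. The saddle point and the energies, at B3LYP-D3/TZVP, come from the RGD1 data set, which assigned the saddle point to this reaction with a trained classifier and reports no path followed from it at a DFT level; ours, on the data set's geometries, are the bond orders and charges, at B3LYP-D3(BJ)/def2-SVP. The data set lists this step in the opposite direction: the side told here as the reactant is the one that it lists as the product, and the barrier told here is counted from the data set's own energies of the saddle point and of that side. For the climb the calculation gives a barrier of 50.0 kcal/mol in electronic energy at B3LYP-D3/TZVP in the gas phase (above the reactant as the data set optimised it on its own). Between the two sides it gives a -53.4 kcal/mol reaction energy in electronic energy at B3LYP-D3/TZVP in the gas phase (between the molecules of the two sides, each as the data set optimised it on its own). For the way back it gives a reverse barrier of 103.4 kcal/mol in electronic energy at B3LYP-D3/TZVP in the gas phase (above the product as the data set optimised it on its own).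

The verdicts, item by item. On the barrier: the blind forecast of 30.0 kcal/mol for the barrier in electronic energy at B3LYP-D3/TZVP in the gas phase (above the reactant as the data set optimised it on its own) came out 20.0 kcal/mol too low. On the ring bond: the blind forecast of 2.05 Å for C8-C6 at the transition state came out 0.08 Å too long, which counts as a hit. On the bond from the carbamoyl carbon to oxygen: the forecast of 1.90 Å for C1-O7 came out 0.37 Å too long. On the position of the saddle point: the blind forecast that the transition state would be central holds: the transition state is central.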